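As drawn, a cyclopropyl group sits on the reacting nitrogen and two ring methylene groups flank the reacting carbon: `C1CC1[NH2+:3][BH3-:7].C1CC[C:4](=[O:9])C1>>C1CC1[NH:3][BH2:7].C1CC[CH:4]([OH:9])C1`. The step drawn here, read from left to right, is a transfer of two hydrogens from an amine borane to a carbonyl group. In the amine borane, the nitrogen N3 carries the cyclopropyl group, the boron B7 and two hydrogens, of which H3 is the one that moves. N3 has four substituents and bears the formal positive charge. B7 carries N3 and three hydrogens, among them H7, and bears the formal negative charge, so the molecule as a whole is neutral. The partner is cyclopentanone, a five-membered ring of carbon atoms in which C4 holds a double bond to the oxygen O9. Neither C4 nor O9 bears a hydrogen or a formal charge. The named hydrogens mark what changes. H7 passes from boron to the carbon end of the carbonyl group: B7-H7 breaks and H7-C4 forms. H3 passes from nitrogen to the oxygen end: H3-N3 breaks and H3-O9 forms. C4-O9 drops to a single bond. Two bonds form and two break in the same step, and the two hydrogens come from adjacent atoms of one molecule and arrive on adjacent atoms of the other. In cyclopentanol, C4 now bears the former H7 and a hydroxyl group. In `[BH2:7][NH:3]C1CC1`, N3 has the cyclopropyl group and one hydrogen, B7 has two hydrogens, and the formal charges are gone. Both barriers are electronic energies in the gas phase, counted from the complex of the two partners, on geometries from B3LYP-D3(BJ)/def2-SVP. Counted from the separated molecules this step's barrier at B3LYP-D3(BJ)/def2-SVP is 1.2 kcal/mol: the two first bind to a complex 14.6 kcal/mol below them, and it is from that complex that the climb to the saddle point starts; so the barriers here count from it. Keep basis-set superposition in mind: with a double-zeta basis, partners that sit close use each other's basis functions, so the complex and the saddle point both come out a few kcal/mol too low relative to the separated molecules. Between B3LYP-D3(BJ)/def2-SVP and ωB97M-V/def2-TZVP this step's barrier moves by +3.9 kcal/mol: from 15.8 kcal/mol to 19.7 kcal/mol. The class's own record, 155 steps computed alike: a median move of +3.4 kcal/mol, eight of ten from +2.4 kcal/mol to +4.3 kcal/mol: this step lies inside that span. A next step of this class computed alike: its barrier at B3LYP-D3(BJ)/def2-SVP plus the class's median, give or take 1.0 kcal/mol, is what to expect at ωB97M-V/def2-TZVP: it held in eight of ten or more of these steps. For this step too the sum came within the allowance: 19.2 kcal/mol, 0.5 kcal/mol from its barrier at ωB97M-V/def2-TZVP; without the median added the miss is 3.9 kcal/mol; this step is one of the 155 steps counted.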